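Begin with what the drawing puts on and next to the reacting atoms: `CC[C:1](=[C:5]=[O:7])[C:8](C)=[O:10].[CH:4]#[CH:9]>>CC[c:1]1[c:5](=[O:7])[cH:9][cH:4][o:10][c:8]1C`. On the left stands `CC[C:1](=[C:5]=[O:7])[C:8](C)=[O:10]`. Its C1 carries an ethyl group and is double-bonded to C5, the ketene carbon, which in turn is double-bonded to O7. C5 carries nothing beyond C1 and O7. The third group on C1 is an acetyl group: C8 is its carbonyl carbon, with a methyl group on it and O10 double-bonded to it. The ethyl group therefore sits on C1, next to both C5 and C8, and the methyl group sits on C8, next to both O10 and C1. The other molecule is `[CH:4]#[CH:9]`, acetylene: C4 and C9 are joined by a triple bond, and each bears one hydrogen and no other group.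

The step drawn here, read from left to right, is a [4+2] cycloaddition of an alpha-oxoketene with an alkyne to a 4H-pyran-4-one.

Two bonds form in this step. The acetyl oxygen O10 takes up a new bond to C4, and the ketene carbon C5 takes up a new bond to C9. No bond breaks outright; the rest of the change lies in the bonds between these atoms. O10-C8 drops to a single bond, C8-C1 rises to a double bond, and C1-C5 drops to a single bond. C4-C9 goes from a triple bond to a double bond. As drawn, O7 stays double-bonded to C5 on both sides of the arrow.

The product is `CC[c:1]1[c:8](C)[o:10][cH:4][cH:9][c:5]1=[O:7]`, a six-membered ring with one oxygen atom in it. Walking round that ring from the oxygen gives O10, C4, C9, C5, C1 and C8, and then O10 again. The two acetylene carbons keep their hydrogens and now form the ring's unsubstituted stretch: C4 is bonded to the ring oxygen O10, and C9 is bonded to the carbonyl carbon C5. The ethyl group stays on C1, between the carbonyl carbon C5 and C8. The methyl group stays on C8, which is bonded to the ring oxygen O10.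

How far a bond has come means the share that it has made of its change in Wiberg bond order between the path's two ends; energies are electronic, at B3LYP-D3(BJ)/def2-SVP, in the gas phase, counted from the complex of the two partners. The barrier comes to 21.2 kcal/mol, the reaction energy to -62.8 kcal/mol. The saddle point in numbers: O10-C4 2.18 Å (bond order 0.19) and C5-C9 2.08 Å (bond order 0.33). At the saddle point the two forming bonds have come 23% of their way on the mean; its class, 244 steps computed alike, has a median of 24%, with eight of ten from 15% to 27%: this step lies inside that span. Of these steps the half with a reaction energy of -58.4 kcal/mol or under has its saddle points at a median of 23%, the other half at 25%: in this class the bonds have come less far at the saddle points of the more downhill steps; this step is of the more downhill half. The 154 classes computed alike, cut in three by their median reaction energies: in the most downhill third (-108.0 kcal/mol to -35.0 kcal/mol) the classes' saddle points lie at a median of 26%, in the middle third at 39%, in the third at the uphill end (-10.0 kcal/mol to +38.3 kcal/mol) at 51%; this step's class, at -58.4 kcal/mol, is of the first third; for related steps textbooks know this direction, the more downhill the earlier the saddle point, as the Hammond postulate. Of every 100 steps of this step's class 0 have the bond in O10-C4's place further along at the saddle point, 67 the one in C5-C9's place, and in 33 the two are level or no call can be made; for this step no call can be made. Within 9 points of the median of this step's class: there lie eight of ten or more of its steps, and so much a next step of the class has to allow for; less far the more downhill that next step is.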